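`[BH3-:6][NH3+:7].c1ccc(/[CH:5]=[N:9]/c2ncco2)cc1`

A phenyl group sits on C5 and an oxazole ring on N9 in the reaction `[BH3-:6][NH3+:7].c1ccc(/[CH:5]=[N:9]/c2ncco2)cc1>>[BH2:6][NH2:7].c1ccc([CH2:5][NH:9]c2ncco2)cc1`. The step drawn here, read from left to right, is a transfer of two hydrogens from an amine borane to an imine. The amine borane `[BH3-:6][NH3+:7]` joins boron B6 to nitrogen N7, with three hydrogens on each of these atoms, among them H6 on B6 and H7 on N7. B6 bears a formal negative charge and N7 a formal positive charge. The imine `[CH:5](=[N:9]\c1ncco1)/c1ccccc1` has C5 double-bonded to N9; beside the phenyl group, C5 carries one hydrogen, and N9 carries none as drawn. The oxazole ring is five-membered, with three carbons, one nitrogen and one oxygen, and the ring carbon that bears the substituent stands between that nitrogen and that oxygen. Four bonds to hydrogen change. H6 passes from B6 to C5: B6-H6 breaks and H6-C5 forms. H7 passes from N7 to N9: H7-N7 breaks and H7-N9 forms. C5-N9 drops to a single bond. In the product `c1ccc([CH2:5][NH:9]c2ncco2)cc1`, C5 is a methylene carbon between the phenyl group and N9, and N9 carries the former H7, C5 and the oxazole ring. In the second product, `[BH2:6][NH2:7]`, B6 and N7 each carry two hydrogens, and neither atom bears a formal charge. A solvent model enters by single points alone, on the geometries optimised in the gas phase; barriers are told in electronic energy, at B3LYP-D3(BJ)/def2-SVP; as its zero a barrier has the separated molecules. This step's barrier stands at 3.3 kcal/mol in the gas phase and at 8.9 kcal/mol in a conductor-like polarizable continuum model of toluene, and the shift is +5.6 kcal/mol. In the class as counted, 117 steps, the barrier shifts by a median of +5.2 kcal/mol, in eight of ten steps by +3.7 kcal/mol to +6.1 kcal/mol; this step, itself counted, lies within that span. Turning to a further step of this class, add 5.2 kcal/mol to its barrier in the gas phase to estimate the one in the conductor-like model of toluene, plus or minus 1.5 kcal/mol, the farthest that the span runs from its median; the margin is as wide as the shift scatters in the class and says nothing of a model's accuracy. Taking this step as the case, 3.3 kcal/mol plus 5.2 kcal/mol is 8.5 kcal/mol, beside 8.9 kcal/mol computed in the conductor-like model of toluene, a distance of 0.4 kcal/mol, inside the margin; the barrier in the gas phase, left as it is, lies 5.6 kcal/mol from the value computed in the conductor-like model of toluene.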